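`CO/[CH:5]=[CH:1]/[CH:4]=[CH2:8].C/[CH:6]=[CH:7]/[N+](=O)[O-]`

On seeing the two structures, the forecaster thought of a cycloaddition in which a methoxy-bearing diene meets a nitro-bearing alkene. The forecaster reasoned that the methoxy group would push up the filled frontier orbital of the diene, and that the nitro group would pull down the empty orbital of the alkene. A pairing of this kind was expected to need only a small electronic climb.

What did that mean for the two new bonds? The forecaster argued, mistakenly, that C5 and C6 would be the pair of carbons best polarised for bonding (the methoxy group makes C8, not C5, the nucleophilic end of the diene). It reasoned that the C5-C6 contact should therefore be the tighter one at the saddle point, and that the C8-C7 contact should still stand wide open there. The forecaster pictured an uneven closing of the ring.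

How high would the barrier be? The forecaster assumed that the electronic part would be small, and that bringing two free molecules into one complex would add a further cost in free energy. From the polarised and uneven character the forecaster inferred that the saddle point should come early on the way to the product.

Now the structures themselves. To fix the names, partner A is `[CH2:8]=[CH:4]/[CH:1]=[CH:5]/OC`, which bears C1, C4, C5 and C8, and partner B is `C/[CH:6]=[CH:7]/[N+](=O)[O-]`, which bears C6 and C7. As drawn, the whole reaction is `CO/[CH:5]=[CH:1]/[CH:4]=[CH2:8].C/[CH:6]=[CH:7]/[N+](=O)[O-]>>CO[C@@H:5]1[CH:1]=[CH:4][CH2:8][C@H:7]([N+](=O)[O-])[C@H:6]1C`. Two new bonds, C8-C7 and C5-C6, tie the ends of the four-carbon chain to the two alkene carbons, so a ring of six atoms closes. Within the chain, C8-C4 and C1-C5 each drop to a single bond. C4-C1 rises to a double bond. C7-C6 drops to a single bond. The reacting atoms form a ring of six atoms at the transition state, and the approach is endo.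

Where do the frontier orbitals lie? In the calculation, the gap from the HOMO of partner B to the LUMO of partner A at B3LYP-D3(BJ)/def2-SVP, 7.5 eV, is larger than the gap from the HOMO of partner A to the LUMO of partner B at B3LYP-D3(BJ)/def2-SVP, 3.3 eV.

How long is the contact at the unsubstituted end of the chain? The optimised saddle point has C8-C7 at 2.19 Å at the transition state, against C8-C7 at 1.52 Å at the product end of the path. On this length, the blind forecast of 2.72 Å for C8-C7 at the transition state came out 0.53 Å too long.

And the contact at the methoxy-bearing carbon? Here the geometry shows C5-C6 at 2.22 Å. The forecast of 2.12 Å for C5-C6 came out 0.10 Å too short, which counts as a hit. Set side by side, C8-C7 at the transition state, 2.19 Å, and C5-C6, 2.22 Å, are about the same.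

How does the motion across the saddle divide between the two contacts? The structure has a single imaginary frequency of 490i cm-1, and within that mode C8-C7 makes up 53% of the stretching of the two forming bonds in the imaginary mode.

What does the climb consist of? A convention is needed at this point: energies are given in free energy (low modes after Grimme, 1 atm) at ωB97M-V/def2-TZVP//B3LYP-D3(BJ)/def2-SVP in the gas phase, unless something else is named, and a barrier is counted from the separated molecules. Bending the two molecules into shape has a price, and the electronic distortion energy of partner A at B3LYP-D3(BJ)/def2-SVP in the gas phase, 21.1 kcal/mol, is larger than that of partner B, 12.7 kcal/mol. Against that price stands an electronic interaction energy of -22.3 kcal/mol between the two distorted partners at the transition state at B3LYP-D3(BJ)/def2-SVP in the gas phase. The electronic climb comes out as an 11.6 kcal/mol barrier in electronic energy above the separated molecules at B3LYP-D3(BJ)/def2-SVP in the gas phase.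

What is the barrier in free energy? The calculation finds a 34.9 kcal/mol barrier in free energy (low modes after Grimme, 1 atm) above the separated molecules at ωB97M-V/def2-TZVP//B3LYP-D3(BJ)/def2-SVP in the gas phase. For this quantity, the blind forecast of 23.0 kcal/mol for the barrier in free energy (low modes after Grimme, 1 atm) above the separated molecules at ωB97M-V/def2-TZVP//B3LYP-D3(BJ)/def2-SVP in the gas phase came out 11.9 kcal/mol too low.

What lies on the other side? The ring product is reached with a reaction energy of -24.1 kcal/mol in free energy (low modes after Grimme, 1 atm) between the separate, relaxed molecules of the two sides at ωB97M-V/def2-TZVP//B3LYP-D3(BJ)/def2-SVP in the gas phase.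

How far has the bonding come at the saddle point? One definition goes ahead of the answer: by bond order is meant the Wiberg bond order in the IAO basis, by charge the IAO charge, at B3LYP-D3(BJ)/def2-SVP. By that count C8-C7 has covered 36% of the way to its product bond order at the transition state, and C5-C6 has covered 37% of the way to its product bond order. Charge has moved between the two molecules as well: partner A has given up 0.15 e of charge at the transition state. The course of the path is simple, as the path has a single stage.

That leaves the place of the saddle point on the path. The blind forecast that the transition state would be early holds: the saddle point is early.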